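`CC(=O)C(C)(C)[c:9]1[n:1][s:5][c:3](=O)[o:2]1`

Note to self, start from the drawing. C9 carries a carbon that bears two methyl groups and an acetyl group; C3 carries a doubly bonded oxygen outside the ring: `CC(=O)C(C)(C)[c:9]1[n:1][s:5][c:3](=O)[o:2]1>>CC(=O)C(C)(C)[C:9]#[N+:1][S-:5].O=[C:3]=[O:2]`. The step drawn here, read from left to right, is a loss of carbon dioxide from a 1,3,4-oxathiazol-2-one to a nitrile sulfide.

Left side, one molecule: `CC(=O)C(C)(C)[c:9]1[n:1][s:5][c:3](=O)[o:2]1`, a ring of five atoms with a ketone in its side chain. Ring connections: C9 is bonded to N1 and O2, N1 to S5, S5 to C3, and C3 to O2. Right side, two molecules. One is `CC(=O)C(C)(C)C#[N+][S-]`, an open chain that ends in sulfur. The other is `O=[C:3]=[O:2]`, carbon dioxide, built from C3, O2 and the oxygen already doubly bonded to C3.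

C9-O2 breaks and S5-C3 breaks. Both are ring bonds, and losing them splits the ring into the two product molecules. No bond forms between atoms that were apart. C9-N1 is drawn as a triple bond on the product side, and C3-O2 as a double bond. N1 has a formal positive charge there and S5 a formal negative one, with N1 as the one partner of S5. C9 has N1 and the side-chain carbon as its partners, and C3 has its two oxygens.

The two levels differ in how the energy is computed, not in the structures: the geometries are those of B3LYP-D3(BJ)/def2-SVP; each reaction energy is taken between the separate, relaxed molecules of the two sides; all energies are electronic energies in the gas phase. For this step the calculation gives a reaction energy of 17.9 kcal/mol at M06-2X/def2-TZVP and of 22.3 kcal/mol at ωB97M-V/def2-TZVP; the shift is +4.4 kcal/mol. Over 261 counted steps of this class, the shift has its median at +4.7 kcal/mol; +4.4 kcal/mol to +5.0 kcal/mol holds eight of ten; among those counted, this step lies at the lower end of that span. For a further step of this class, add 4.7 kcal/mol to its reaction energy at M06-2X/def2-TZVP to estimate the one at ωB97M-V/def2-TZVP, give or take 0.3 kcal/mol (how far that span reaches from its median); that margin is on the change of level alone. This step by the rule: 17.9 kcal/mol plus 4.7 kcal/mol comes to 22.6 kcal/mol, where ωB97M-V/def2-TZVP gives 22.3 kcal/mol; the two values lie 0.3 kcal/mol apart, inside the margin.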